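`CC(=O)[NH:1]/[CH:7]=[C:9](/C)C#N`

Let us start with the bonds. One bond has to be made: N1-C9 forms, and as drawn no bond is broken outright. C9-C7 drops to a single bond. Look at the starting material, `CC(=O)[NH:1]/[CH:7]=[C:9](/C)C#N`. N1 carries the acetyl group and one hydrogen, and it is bonded to C7. C7 is doubly bonded to C9, and C9 bears a methyl group and a cyano group. What happens when N1 reaches across to C9? N1 is already joined to C7, and C7 to C9, so a ring closes. You see it in the product, `CC(=O)[N@H+:1]1[CH-:7][C@@:9]1(C)C#N`: a ring of three atoms as drawn, with a formal positive charge on N1 and a formal negative charge on C7. At the saddle point the reacting atoms form a ring of three atoms as well.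

Now to the questions you have to ask as a reader of any paper. How high is the barrier of this closure? And what does that number become when the level of theory is changed? Here is how the comparison is set up: the saddle point and the minima on both sides were optimised at B3LYP-D3(BJ)/def2-SVP, and every other level is a single point on those structures. One convention before any energy: what follows is electronic energy at B3LYP-D3(BJ)/def2-SVP in the gas phase wherever nothing else is named, with each barrier counted from the minimum at the reactant end of the path.

Begin with the geometry's own level. For the closure the calculation finds a barrier in electronic energy above the minimum at the reactant end of the path at B3LYP-D3(BJ)/def2-SVP in the gas phase that comes to 91.0 kcal/mol. Where does the path end? Between its two ends lies an 80.8 kcal/mol reaction energy in electronic energy between the minima at the two ends of the path at B3LYP-D3(BJ)/def2-SVP in the gas phase.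

Now turn to the second level on your list. You then get a barrier in electronic energy above the minimum at the reactant end of the path at B3LYP/def2-SVP//B3LYP-D3(BJ)/def2-SVP in the gas phase that comes to 91.6 kcal/mol. The step as a whole comes out with an 81.7 kcal/mol reaction energy in electronic energy between the minima at the two ends of the path at B3LYP/def2-SVP//B3LYP-D3(BJ)/def2-SVP in the gas phase. What is the dispersion term worth here? Put side by side, at B3LYP-D3(BJ)/def2-SVP, in electronic energy, the D3(BJ) dispersion term moves the barrier, counted from the minimum at the reactant end of the path, by 0.6 kcal/mol, which counts as about the same.

The remaining level differs in both its functional and its basis set. Its single points yield a barrier in electronic energy above the minimum at the reactant end of the path at M06-2X/def2-TZVP//B3LYP-D3(BJ)/def2-SVP in the gas phase that comes to 89.8 kcal/mol. The accompanying value for the whole step is a 75.5 kcal/mol reaction energy in electronic energy between the minima at the two ends of the path at M06-2X/def2-TZVP//B3LYP-D3(BJ)/def2-SVP in the gas phase. And the shift against the geometry's own level? In this case, going from B3LYP-D3(BJ)/def2-SVP to M06-2X/def2-TZVP//B3LYP-D3(BJ)/def2-SVP, in electronic energy in the gas phase, lowers the barrier, counted from the minimum at the reactant end of the path, by 1.2 kcal/mol.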